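`C/[N+:3]([O-:1])=[CH:7]/C#N.FC(F)(F)[C:8]#[CH:6]>>C[N:3]1[O:1][CH:6]=[C:8](C(F)(F)F)[C@@H:7]1C#N`

`CC/[CH:7]=[N+:3](/C)[O-:1].FC(F)(F)[C:8]#[CH:6]>>CC[C@@H:7]1[N:3](C)[O:1][CH:6]=[C:8]1C(F)(F)F`

Taken from left to right as drawn, the one reaction is a 1,3-dipolar cycloaddition of a nitrone to an alkyne and so is the other.

The single change between the two structures is the group on C7: a cyano group in the cyano member, an ethyl group in the ethyl member. On the left-hand side of each reaction stand two separate molecules. One is the nitrone, where C7 is double-bonded to N3, N3 carries a methyl group and a formal positive charge, and O1 on N3 carries a formal negative charge. The other is the alkyne, with the triple bond C8-C6 and a trifluoromethyl group on C8. On the right-hand side of each reaction stands one molecule, built around a five-membered ring of O1, N3, C7, C8 and C6. Two bonds form in both members: C7-C8 and O1-C6 are new on the right. C7-N3 drops to a single bond, and C8-C6, triple on the left, is a double bond on the right. The formal charges on N3 and O1 are gone. No bond between two atoms is lost outright. The changed group is attached to C7 on both sides, so it sits directly on an atom whose bonds change: on the nitrone carbon at the left, and on the ring carbon between N3 and C8 at the right.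

The four reaction energies are electronic energies, computed at B3LYP-D3(BJ)/def2-SVP; a reaction energy is, for both members, the difference between the separate, relaxed molecules of the two sides, left-hand side subtracted from right-hand side; reaction energies are ranked with their signs, the more negative being the lower, and not ranked at 1.0 kcal/mol or less apart; the structures of reactants and products were optimised once, in the gas phase, and both media use them.

In the gas phase, -52.8 kcal/mol is computed as the reaction energy of the cyano member, -58.3 kcal/mol as that of the ethyl member: a difference of 5.5 kcal/mol, and the ethyl member lies lower.

In a conductor-like polarizable continuum model of toluene the reaction energy of the cyano member is -50.0 kcal/mol and that of the ethyl member -55.8 kcal/mol: the ethyl member is lower in reaction energy by 5.8 kcal/mol.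

The difference, the ethyl member's reaction energy less the cyano member's, is what a formal exchange would cost or give: the ethyl member's reaction forwards together with the cyano member's backwards.

On going from the gas phase to the conductor-like model of toluene the reaction energy of the cyano member shifts by +2.8 kcal/mol, the one of the ethyl member by +2.5 kcal/mol; the difference between the two changes by 0.3 kcal/mol, from -5.5 kcal/mol to -5.8 kcal/mol.

The count for this class covers 301 pairs built from 307 reactions: a reaction energy shifts by 2.9 kcal/mol in the median, a difference by 0.2 kcal/mol (sizes only); eight in ten differences change by 0.5 kcal/mol at most; a lower member is named in the gas phase in 193 pairs; in the conductor-like model of toluene that member stays lower in 183, gives way in none, and the call is too close in 10; this pair is part of that count.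

For a pair of the class that was not counted, take the difference as it stands in the gas phase and use that value in the conductor-like model of toluene: eight pairs out of ten stay within 0.5 kcal/mol; in 183 of the 193 ranked pairs the lower member stays the same; for a single reaction energy the median shift is 2.9 kcal/mol, two times the difference's 0.2 kcal/mol or more; the counts compare one setting with the other and give no verdict on the continuum model.

Carried over unchanged, this pair's difference would be off by 0.3 kcal/mol, within the 0.5 kcal/mol allowed; the ranking is the same both times: the ethyl member lies lower in the gas phase and in the conductor-like model of toluene.

How often such an estimate holds was counted on some computed cases of the class; for further cases it may hold less often.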